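In `[CH2:2]=[CH:1][CH2:3][O:7][CH-:5][c:9]1ccccn1` the carbon C5 bears the formal negative charge, one hydrogen, the ether oxygen O7 and the pyridine ring, which it reaches through the ring carbon C9, with the ring nitrogen next to C9. On the other side of O7 sits an allyl group: the methylene carbon C3 is attached to O7, C3 is joined to C1, and C1 carries a double bond to the terminal methylene carbon C2. In `[CH2:3]=[CH:1][CH2:2][C@H:5]([O-:7])[c:9]1ccccn1` the same allyl unit is attached to C5 through C2, the double bond lies between C1 and C3, and O7 is an alkoxide oxygen with the formal negative charge. Reading across the two structures, C2-C5 forms and C3-O7 breaks, while C1-C3 rises to a double bond and C2-C1 drops to a single bond. The step drawn here, read from left to right, is a [2,3]-Wittig rearrangement. The saddle point and the minima on both sides were optimised at B3LYP-D3(BJ)/def2-SVP, and each other level named below is a single point on those geometries. How high is the barrier to this step, what is its reaction energy, and how far do these numbers differ from one level to another? Unless something else is named, an energy here is an electronic energy at B3LYP-D3(BJ)/def2-SVP in the gas phase, and a barrier is counted from the reactant at its lowest located minimum. The calculation finds a 6.5 kcal/mol barrier in electronic energy above the reactant at its lowest located minimum at B3LYP-D3(BJ)/def2-SVP in the gas phase. For the whole step from `C=CCO[CH-]c1ccccn1` to `C=CC[C@H]([O-])c1ccccn1` there is a reaction energy in electronic energy between the separate, relaxed molecules of the two sides at B3LYP-D3(BJ)/def2-SVP in the gas phase that comes to -17.0 kcal/mol. The next level is a change of basis set. On the same geometries, the calculation yields a 5.6 kcal/mol barrier in electronic energy above the reactant at its lowest located minimum at B3LYP-D3(BJ)/def2-TZVP//B3LYP-D3(BJ)/def2-SVP in the gas phase. The step as a whole has a reaction energy in electronic energy between the separate, relaxed molecules of the two sides at B3LYP-D3(BJ)/def2-TZVP//B3LYP-D3(BJ)/def2-SVP in the gas phase that comes to -19.3 kcal/mol. Going from B3LYP-D3(BJ)/def2-SVP to B3LYP-D3(BJ)/def2-TZVP//B3LYP-D3(BJ)/def2-SVP, in electronic energy in the gas phase, moves the barrier, counted from the reactant at its lowest located minimum, by 0.9 kcal/mol, which counts as about the same. The remaining level brings in a second functional with that basis set. Computed on those geometries, the step has a 12.2 kcal/mol barrier in electronic energy above the reactant at its lowest located minimum at ωB97X-D/def2-TZVP//B3LYP-D3(BJ)/def2-SVP in the gas phase. For the whole step there stands a reaction energy in electronic energy between the separate, relaxed molecules of the two sides at ωB97X-D/def2-TZVP//B3LYP-D3(BJ)/def2-SVP in the gas phase that comes to -21.0 kcal/mol. Going from B3LYP-D3(BJ)/def2-SVP to ωB97X-D/def2-TZVP//B3LYP-D3(BJ)/def2-SVP, in electronic energy in the gas phase, raises the barrier, counted from the reactant at its lowest located minimum, by 5.7 kcal/mol.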